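The step is drawn with its reacting atoms labelled: `O=c1o[cH:7][cH:1][cH:9][c:5]1C(F)(F)F.CC(=O)[C:6]#[CH:8]>>CC(=O)[C:6]1=[CH:8][C@:5]2(C(F)(F)F)C(=O)O[C@H:7]1[CH:1]=[CH:9]2`. The step drawn here, read from left to right, is a Diels-Alder reaction of a 2-pyrone with an alkyne.

The pyrone is a six-membered lactone ring. C5 carries the trifluoromethyl group and is bonded to the lactone carbonyl carbon. C7 carries one hydrogen and is bonded to the ring oxygen. Between these two reacting carbons lie C9 and C1, each with one hydrogen, in the sequence C5, C9, C1, C7. In the alkyne, C6 carries an acetyl group, and C8 is the terminal carbon with its one hydrogen.

The product side holds one molecule, a bridged bicyclic lactone. C5-C8 forms, joining the carbon with the trifluoromethyl group to the terminal alkyne carbon. C7-C6 forms, joining the ring carbon beside the oxygen to the carbon with the acetyl group. No bond breaks. C5 and C7 are the bridgeheads of the product, linked by three bridges: the carbonyl carbon with the ring oxygen, the pair C9 and C1, and the pair C8 and C6. C5 now has four carbon neighbours, while C7 has the ring oxygen, C1, C6 and its hydrogen. C5-C9 drops to a single bond, and C1-C7 drops to a single bond. C9-C1 rises to a double bond. C8-C6, a triple bond in the alkyne, is a double bond in the product.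

Each reaction energy is taken between the separate, relaxed molecules of the two sides; the comparison is of electronic energies in the gas phase; only the level of the energy changes: the geometries are those of B3LYP-D3(BJ)/def2-SVP. The reaction energy of this step is -41.0 kcal/mol at M06-2X/def2-TZVP, -45.2 kcal/mol at ωB97M-V/def2-TZVP; that is a shift of -4.2 kcal/mol. For this class (389 counted steps), the median shift is -4.9 kcal/mol and eight of ten fall between -5.9 kcal/mol and -4.3 kcal/mol; this step, one of those counted, lies over that span. For a further step of this class, the estimate of the reaction energy at ωB97M-V/def2-TZVP is the value at M06-2X/def2-TZVP less 4.9 kcal/mol, allowing 1.0 kcal/mol, as far as that span reaches from the median; what the margin covers is the shift's spread among the counted steps, not the error of either level. Applied to this step, the rule turns -41.0 kcal/mol into -45.9 kcal/mol (less 4.9 kcal/mol); the value computed at ωB97M-V/def2-TZVP is -45.2 kcal/mol; 0.7 kcal/mol apart, inside the margin; a step beyond the span's end nearer the median can still lie inside the margin, which is the span's longer side.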